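Notes to self on a methoxy diene meeting a cyclic imide. Start with the drawing. The diene is `CO/[CH:4]=[CH:3]/[CH:6]=[CH2:7]`. The methoxy oxygen sits directly on C4, C3 is its neighbour along the chain, C6 comes next, and C7 is a bare methylene end. The partner is `CN1C(=O)[CH:5]=[CH:1]C1=O`, a five-membered ring with a methyl group on the nitrogen. Its double bond runs C5-C1, and each of those two carbons carries a carbonyl group.

Which bonds change? Written out for the exo path, the reaction is `CO/[CH:4]=[CH:3]/[CH:6]=[CH2:7].CN1C(=O)[CH:5]=[CH:1]C1=O>>CO[C@@H:4]1[CH:3]=[CH:6][CH2:7][C@H:5]2C(=O)N(C)C(=O)[C@@H:1]12`. C7-C5 forms and C4-C1 forms, two new bonds that close a six-membered ring. C6-C3 rises to a double bond. C7-C6 drops to a single bond, C3-C4 drops to a single bond, and C5-C1 drops to a single bond. The endo path changes the same bonds. So the fork is one of stereochemistry, with the bond list shared. The reacting atoms form a ring of six atoms on both paths: exo ends in `CO[C@@H:4]1[CH:3]=[CH:6][CH2:7][C@H:5]2C(=O)N(C)C(=O)[C@@H:1]12`, endo in `CO[C@@H:4]1[CH:3]=[CH:6][CH2:7][C@@H:5]2C(=O)N(C)C(=O)[C@@H:1]21`. As drawn, the two products share the configuration at C4 and carry opposite configurations at C5 and C1.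

What should separate the paths, judged from the structures alone? The forecaster reasoned that both paths would share one electronic picture. It expected that the barrier difference would come mainly from how the imide ring would sit relative to the diene. The forecaster pictured the carbon atoms of the two carbonyl groups interacting with C3 and C6 in the endo arrangement, and it judged that contact to be stabilizing. The forecaster thought that the closer approach of the imide ring would bring some repulsion, but it judged that this cost would be small for such a ring. The forecaster expected that the endo path would have the lower barrier, and it also put a value on the gap.

Barriers are counted from the separated molecules; unless something else is named they are given in electronic energy, in the gas phase, at ωB97M-V/def2-TZVP//B3LYP-D3(BJ)/def2-SVP. On the order of the two paths, the blind forecast that the endo path would have the lower barrier holds: the barrier in electronic energy above the separated molecules at ωB97M-V/def2-TZVP//B3LYP-D3(BJ)/def2-SVP in the gas phase on the endo path, 10.5 kcal/mol, is lower than that on the exo path, 14.3 kcal/mol. And the size of the gap: the blind forecast of 2.0 kcal/mol for the gap by which the endo path would lie below the other, both barriers taken in electronic energy above the separated molecules at ωB97M-V/def2-TZVP//B3LYP-D3(BJ)/def2-SVP in the gas phase, came out 1.8 kcal/mol too small, which counts as a hit.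

In the calculation, the endo path is favoured over the exo path, of the paths computed: the barrier in electronic energy above the separated molecules at ωB97M-V/def2-TZVP//B3LYP-D3(BJ)/def2-SVP in the gas phase of the endo path lies 3.8 kcal/mol below that of the exo path.

Now the two transition states themselves. By bond order is meant the Wiberg bond order in the IAO basis, by charge the IAO charge, at B3LYP-D3(BJ)/def2-SVP. For their place along the path, the transition state is early in both paths. Taking the new bonds on each path in turn, at the exo transition state, C7-C5 is further along than C4-C1, and at the endo transition state, C7-C5 is further along than C4-C1.

Do the two saddle points differ in bond progress or charge? The two paths are about the same in the mean share of their change in bond order that the two forming bonds have made, the charge on C7, the charge on C4, the charge on C5, the charge on C1 and the synchronicity, all at the transition state.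

The product side is the next thing to compare, and there the reaction energy in electronic energy between the separate, relaxed molecules of the two sides at ωB97M-V/def2-TZVP//B3LYP-D3(BJ)/def2-SVP in the gas phase on the endo path, -45.7 kcal/mol, is lower than that on the exo path, -44.5 kcal/mol. A final pair of barriers belongs in these notes, and the barrier in electronic energy above the separated molecules at B3LYP-D3(BJ)/def2-SVP in the gas phase on the endo path, 3.0 kcal/mol, is lower than that on the exo path, 5.9 kcal/mol.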